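`CC(C)[CH:7]=[O+:6][BH-:1](C)C`

Boron B1 carries two methyl groups and H1, while the carbonyl carbon C7 carries one hydrogen and an isopropyl group: `CC(C)[CH:7]=[O+:6][BH-:1](C)C>>CC(C)[CH2:7][O:6][B:1](C)C`. As drawn, from left to right, this step is a hydride shift from boron to carbon in the Lewis adduct of a borane and a carbonyl compound. O6 stands between these two atoms, with a double bond to C7 and a single bond to B1, and the formal charges are positive on O6 and negative on B1. The atoms B1, O6 and C7 form an open chain, and H1 stands on its boron end. B1 has four bonds in the reactant, and C7 has three neighbours. H1 passes from B1 to C7: H1-C7 forms and B1-H1 breaks. C7-O6 drops to a single bond. The product, `C[B:1](C)[O:6][CH2:7]C(C)C`, bears no formal charge; it has three bonds at B1 and two hydrogens on C7, H1 among them. Every barrier is taken from the reactant at its lowest located minimum; every barrier here is an electronic energy at B3LYP-D3(BJ)/def2-SVP; a solvent model enters by single points alone, on the geometries optimised in the gas phase. This step has a barrier of 11.5 kcal/mol in the gas phase and one of 14.7 kcal/mol in a conductor-like polarizable continuum model of acetonitrile, and the shift is +3.2 kcal/mol. In the class as counted, 257 steps, the median shift of the barrier is +2.8 kcal/mol; eight of ten lie between +2.0 kcal/mol and +3.4 kcal/mol; this step belongs to those counted and lies within that span. Should a further step of the class come up, the estimate of the barrier in the conductor-like model of acetonitrile is the value in the gas phase plus 2.8 kcal/mol, plus or minus 0.8 kcal/mol (so far does the span reach from its median); such a margin leaves the continuum model's own error aside. With this step's own numbers the rule reads 11.5 kcal/mol plus 2.8 kcal/mol, or 14.3 kcal/mol, and the calculation in the conductor-like model of acetonitrile has 14.7 kcal/mol; the two lie 0.4 kcal/mol apart, inside the margin; had nothing been added, 3.2 kcal/mol would lie between the two.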